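In `CC[C@@H]1[C@@H]([N+](=O)[O-])[C@:1]2(C)[N:5]=[N:6][C@H:7]1[N:9]=[N:4]2>>CC[C@@H]1[C@@H]([N+](=O)[O-])[C:1](C)=[N:5][N:6]=[CH:7]1.[N:9]#[N:4]`, a methyl group stands on C1 and a hydrogen on C7, the two carbons at which the breaking bonds end. The ring carbon bonded to C1 bears a nitro group and a hydrogen, the ring carbon bonded to C7 bears an ethyl group and a hydrogen, and these two substituted carbons are bonded to each other. Traced atom by atom, the reactant `CC[C@H]1[C@H:7]2[N:6]=[N:5][C@:1](C)([N:4]=[N:9]2)[C@@H]1[N+](=O)[O-]` has three bridges of two atoms each between C1 and C7. One bridge is the pair N5 and N6, joined by a double bond; one is the pair N4 and N9, also joined by a double bond; the third is the pair of substituted carbons. Eight atoms make up this bicycle, and any two of its bridges trace out a six-membered ring. The products are `CC[C@H]1[CH:7]=[N:6][N:5]=[C:1](C)[C@@H]1[N+](=O)[O-]`, with one six-membered ring made of C1, N5, N6, C7 and the two substituted carbons, and `N#N`, the dinitrogen molecule.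

The step drawn here, read from left to right, is a retro-Diels-Alder loss of dinitrogen from the bicyclic adduct of an azine and an alkene.

Two bonds break as drawn: C1-N4 and N9-C7. Both belong to the bridge that holds N4 and N9, and this bridge leaves as the dinitrogen molecule. C1-N4 ends on the carbon with the methyl group, and N9-C7 ends on the carbon with the hydrogen, so the two breaking bonds join nitrogen to differently substituted carbons. N4-N9, drawn double in the reactant, rises to the triple bond of dinitrogen. In the bridge that stays, C1-N5 rises to a double bond and C7-N6 rises to a double bond, while N6-N5 drops to a single bond. As drawn, C1 goes from four neighbours to three, keeping its methyl group, its ring carbon and N5. C7 likewise goes from four neighbours to three, keeping its hydrogen, its ring carbon and N6. The two substituted carbons each keep their four neighbours, with the nitro group still next to C1 and the ethyl group still next to C7. The nitro group holds the formal charges of both species, a positive nitrogen and a negative oxygen, and the six-membered ring of the product carries it on the same carbon as the reactant.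

How far a bond has come means the share that it has made of its change in Wiberg bond order between the path's two ends; energies are electronic, at B3LYP-D3(BJ)/def2-SVP, in the gas phase, counted from the minimum at the reactant end of the path. The barrier comes to 8.8 kcal/mol, the reaction energy to -36.3 kcal/mol. At the saddle point C1-N4 measures 1.84 Å (bond order 0.54) and N9-C7 measures 1.78 Å (bond order 0.59). There the two breaking bonds have come 41% of their way on the mean; in its class, 376 steps computed alike, the median is 39% and eight of ten lie between 36% and 42%: this step lies at the upper edge of that span, within a point of its end. Of these steps the half with a reaction energy of -35.3 kcal/mol or under has its saddle points at a median of 38%, the other half at 39%: within a point of each other: in this class the two halves do not part; this step is of the more downhill half. Three classes computed alike, in the order of their median reaction energies, each with that median and with the median of how far the bonds have come at its saddle points: this step's own class, 376 steps: -35.3 kcal/mol, 39%; 37 steps of the kind a [2+2] cycloaddition of two ketenes to a cyclobutane-1,3-dione: -27.5 kcal/mol, 39%; 237 steps of the kind a loss of carbon dioxide from a 1,3,4-oxathiazol-2-one to a nitrile sulfide: +8.3 kcal/mol, 62%. In this step's class the bonds have come within 3 points of the class's median in eight of ten or more of the steps: so much to allow for on a next step of the class.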